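The forecaster could see the drawn structures and the bonds that change, and it could see no number of the calculation. The step as drawn runs `C[Si:9](C)(C)[C@@H:6]1[CH:4]=[CH:5][CH:8]=[C:3]1OC(F)(F)F>>C[Si:9](C)(C)[C@:3]1(OC(F)(F)F)[CH:6]=[CH:4][CH:5]=[CH:8]1`.

As drawn, from left to right, this step is a [1,5]-sigmatropic shift of a silyl group around a cyclopentadiene ring.

The ring holds five carbons. In the starting molecule C6 carries a hydrogen and the trimethylsilyl group, whose silicon is Si9. Its ring neighbour C3 carries the trifluoromethoxy group. The ring double bonds are drawn at C4-C5 and C3-C8. In the product Si9 and the trifluoromethoxy group share C3, C6 keeps its hydrogen, and the double bonds are drawn at C6-C4 and C8-C5. The three methyl groups stay on silicon throughout. Reading the two drawings side by side, Si9-C6 breaks and Si9-C3 forms. C6-C4 and C8-C5 rise to double bonds, while C3-C8 and C5-C4 drop to single bonds.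

The forecaster reasoned that large, diffuse orbitals on silicon would allow bonding to both carbons at once. It expected the barrier to sit below that of a hydrogen or alkyl shift. The forecaster pictured the ring carbons sharing a delocalized system at the transition state. It weighed the inductive pull of the trifluoromethoxy group against the lone-pair donation of its oxygen. The forecaster judged that the group should lower the barrier slightly. The forecaster assumed that the two sides would be close in stability. The forecaster concluded that the transition state should be central, with Si9 roughly midway between C6 and C3. It expected both silicon-carbon bonds to be stretched beyond a normal single bond. It expected Si9-C6 to be a little shorter than Si9-C3.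

The calculation now takes over, and the first thing to establish is that a real crossing point exists. It locates a saddle point with a single imaginary frequency of 297i cm-1.

Energies from here on follow one convention: barriers are counted from the reactant at its lowest located minimum; unless something else is named they are given in free energy (harmonic, 1 M), in the gas phase, at ωB97X-D/def2-TZVP//B3LYP-D3(BJ)/def2-SVP. For the step as a whole, the calculation arrives at a 6.5 kcal/mol reaction energy in free energy (harmonic, 1 M) between the separate, relaxed molecules of the two sides at ωB97X-D/def2-TZVP//B3LYP-D3(BJ)/def2-SVP in the gas phase. At this level, the two sides lie further apart in stability than the forecaster assumed. The climb itself comes out as a 19.9 kcal/mol barrier in free energy (harmonic, 1 M) above the reactant at its lowest located minimum at ωB97X-D/def2-TZVP//B3LYP-D3(BJ)/def2-SVP in the gas phase. The blind forecast of 16.0 kcal/mol for the barrier in free energy (harmonic, 1 M) above the reactant at its lowest located minimum at ωB97X-D/def2-TZVP//B3LYP-D3(BJ)/def2-SVP in the gas phase came out 3.9 kcal/mol too low.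

Now to the geometry around silicon, beginning with the bond that breaks. The optimised path has Si9-C6 at 1.94 Å at the reactant end of the path and Si9-C6 at 2.24 Å at the transition state. The forecast of 2.35 Å for Si9-C6 came out 0.11 Å too long, which counts as a hit.

On the receiving side of the ring, the optimised structures give Si9-C3 at 1.97 Å at the product end of the path and Si9-C3 at 2.24 Å at the transition state. The forecast of 2.45 Å for Si9-C3 came out 0.21 Å too long. Si9-C3 at the transition state, 2.24 Å, and Si9-C6, 2.24 Å, are about the same. Looking at the motion that carries the silicon across, Si9-C3 makes up 46% of the stretching of the two forming and breaking bonds in the imaginary mode, and Si9-C6 makes up 54% of the stretching of the two forming and breaking bonds in the imaginary mode.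

Distances tell one part of the story, and bond orders tell the other. For these numbers, by bond order is meant the Wiberg bond order in the IAO basis, by charge the IAO charge, at B3LYP-D3(BJ)/def2-SVP. The two bonds to silicon come to an Si9-C3 bond order of 0.35 at the transition state and an Si9-C6 bond order of 0.36. In the ring, the calculation has a C6-C4 bond order of 1.36 and a C8-C5 bond order of 1.44. Two further ring bonds have a C3-C8 bond order of 1.33 and a C5-C4 bond order of 1.44.

How far has the shift come at the saddle point? Counted as progress, Si9-C3 stands at 48% of its change in bond order, and Si9-C6 stands at 53% of its change in bond order. The two forming and breaking bonds have made 51% of their change in bond order on average, with a synchronicity of 0.95 at the transition state. Along the path the bonds change in one stage. Along the path Si9-C6 and Si9-C3 change together. The blind forecast that the transition state would be central holds: the saddle point is central.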